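`COC[C:1](=[C:4]=[O:10])[C:8](C)=[O:3].C[C:7]#[CH:6]>>COC[c:1]1[c:4](=[O:10])[cH:6][c:7](C)[o:3][c:8]1C`

`C[C:8](=[O:3])[C:1](c1ccco1)=[C:4]=[O:10].C[C:7]#[CH:6]>>C[c:8]1[o:3][c:7](C)[cH:6][c:4](=[O:10])[c:1]1-c1ccco1`

Taken from left to right as drawn, each of the two reactions is a [4+2] cycloaddition of an alpha-oxoketene with an alkyne to a 4H-pyran-4-one.

The methoxymethyl member and the 2-furyl member differ in a single group, the one that each carries on C1. On the left-hand side of each reaction stand two molecules. One is the alpha-oxoketene, in which C1 is double-bonded to C4, C4 is double-bonded to O10, and C1 is singly bonded to C8, the carbon of an acetyl group with its oxygen O3. The other is the alkyne, with a triple bond between C7, which carries a methyl group, and C6, which carries a hydrogen. On the right-hand side of each stands one molecule, a six-membered ring of C1, C4, C6, C7, O3 and C8. The same bond changes apply to both members. O3-C7 forms, and C4-C6 forms. O3-C8 drops to a single bond, and C1-C4 drops to a single bond. C7-C6 drops from a triple to a double bond. C8-C1 rises to a double bond. The changed group sits directly on C1 on both sides, on an atom whose bonds change. That atom is a direct neighbour of C4 and of C8 and takes part in neither new bond.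

Neither the level nor the medium changes: each number is a reaction energy at B3LYP-D3(BJ)/def2-SVP in the gas phase; lower means more negative or less positive, and a lower member is named only where the two differ by more than 1.0 kcal/mol; neither kind of energy has structures of its own: structures and harmonic frequencies are those of B3LYP-D3(BJ)/def2-SVP; one definition serves both members: right-hand side less left-hand side, taken between the separate, relaxed molecules of the two sides; in the free energies the temperature is 298.15 K and each molecule is an ideal gas at 1 atm; where two molecules become one, the free motion of two is traded for vibration in one, and the entropy so lost puts the reaction energy in free energy above the electronic one.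

In electronic energy the methoxymethyl member shows a reaction energy of -64.9 kcal/mol, the 2-furyl member one of -67.2 kcal/mol, so that the 2-furyl member lies 2.3 kcal/mol lower.

In free energy, -46.4 kcal/mol is computed as the reaction energy of the methoxymethyl member, -48.3 kcal/mol as that of the 2-furyl member: the 2-furyl member is lower in reaction energy by 1.9 kcal/mol.

The difference, the 2-furyl member's reaction energy less the methoxymethyl member's, is what a formal exchange would cost or give: the 2-furyl member's reaction forwards together with the methoxymethyl member's backwards.

From electronic energy to free energy, +18.5 kcal/mol is the shift of the methoxymethyl member's reaction energy and +18.9 kcal/mol that of the 2-furyl member's; that takes the difference from -2.3 kcal/mol to -1.9 kcal/mol: a change of 0.4 kcal/mol.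

For this class the count runs over 335 pairs, which draw on 231 reactions: this change of the kind of energy shifts a reaction energy by 18.8 kcal/mol and the difference within a pair by 0.5 kcal/mol, median sizes; in eight pairs out of ten the difference changes by at most 1.1 kcal/mol; a lower member can be named in electronic energy in 218 pairs: in free energy the same member is lower in 202, the other in none, and the call is too close in 16; this pair was itself counted for the class.

In the case of one more pair from this class, take the difference as it stands in electronic energy and use that value in free energy: eight pairs out of ten stay within 1.1 kcal/mol; in 202 of the 218 ranked pairs the lower member stays the same; for a single reaction energy the median shift is 18.8 kcal/mol: at least twice a difference's 0.5 kcal/mol; whether the harmonic treatment is right in itself, these counts do not say.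

This pair: a change of 0.4 kcal/mol in the difference, within the 1.1 kcal/mol that covers eight pairs in ten; the 2-furyl member stays the lower member, in electronic energy and in free energy.

How often such an estimate holds was counted on some computed cases of the class; for further cases it may hold less often.

With the geometries unchanged, a better level, ωB97M-V/def2-TZVP, gives electronic reaction energies of -59.2 kcal/mol for the methoxymethyl member and -59.9 kcal/mol for the 2-furyl member. By those values the two reaction energies are too close to rank. In free energy, by the same corrections as above, they become -40.7 kcal/mol for the methoxymethyl member and -41.0 kcal/mol for the 2-furyl member, so there the two reaction energies are too close to rank.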